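Two bonds to account for in `[C@H:7]1(Sc2ccc([N+]([O-])=O)cc2)NC(C1)=O.c1c2C([N:9]([O:6])C(=O)c2ccc1)=O>>c1cc(S[C:7]2NC(=O)C2)ccc1[N+]([O-])=O.C1(=O)c2c(cccc2)C(=O)[N:9]1[OH:6]`: C7-H7 breaks and H7-O6 forms. The drawing shows a hydrogen atom transfer to the phthalimide N-oxyl radical.

Reading the structures: the substrate holds a ring of four atoms, with a carbonyl group and a nitrogen in it. C7 is a ring carbon bonded to that nitrogen, to the ring methylene, to H7, and to a sulfur that carries a para-nitrophenyl ring. In the phthalimide oxyl, O6 is the radical oxygen on N9, and N9 is bonded to the two carbonyl carbons of the imide ring. In the products, C7 is drawn as a radical carbon with its sulfur, nitrogen and methylene neighbours, and O6 carries the former H7 as a hydroxyl group on N9.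

Open questions. What does it cost to pull H7 off a carbon that bears both sulfur and nitrogen? How long are the two bonds to H7 at the transition state? What becomes of N9-O6, which is drawn single on both sides? And how does the step come out in energy?

Geometry comes first. The computation yields H7-O6 of length 1.23 Å and C7-H7 at 1.30 Å in the transition structure. Against that stand C7-H7 at 1.09 Å in the path's first minimum and H7-O6 at 0.98 Å at the end of the path. For N9-O6, the optimised structures give an N9-O6 length of 1.25 Å at the reactant end, N9-O6 at 1.33 Å at the saddle point and N9-O6 at 1.36 Å at the product end.

Now the energetics: gas-phase electronic energy is meant, measured from the two partners' complex. Coordinates and energies were produced by OrbMol v2 (a neural network potential). The potential approximates ωB97M-V with def2-TZVPD. A small network taught on like steps at the potential's target DFT level adjusted the electronic energies and left the geometries unchanged. How high is the climb to the saddle point? The computation gives a barrier of 22.9 kcal/mol. And the two sides of the step? The substrate and the phthalimide oxyl give their products with a 12.0 kcal/mol reaction energy from one end of the path to the other, where the products stay together as one complex. The start is one located arrangement of the partners, in one conformer, which need not be the lowest. Zero-point energy is not part of the electronic energies, and a hydrogen moves in this step. A hydrogen bond that is not drawn joins a hydrogen on nitrogen that stays on its atom to a carbonyl oxygen (two bonds from N9) at all three points.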